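What has to be made and what has to be broken? The step as drawn is `O=[C:8]1[CH:4]=[C:2](F)[C@@H:5]1F>>O=[C:8]=[CH:4]/[C:2](F)=[CH:5]/F`. In it C8-C5 breaks, C8-C4 rises to a double bond, C2-C5 rises to a double bond, and C4-C2 drops to a single bond. No pair of atoms that stood apart becomes bonded: what is made here is double-bond character. The reactant holds a four-membered ring and the product holds none. A fluorine stands on C2 and another on C5, and the oxygen stays on C8. The step drawn here, read from left to right, is an electrocyclic ring opening of a cyclobutenone to a vinylketene.

A number is worth asking about only once its origin is plain. The saddle point and the minima on both sides were optimised at B3LYP-D3(BJ)/def2-SVP, and every other level here is a single point on those geometries. Three things stay open. What does going to each other level do to the barrier? How high is the barrier at each level? And where does the product stand against the reactant? Energies are given in electronic energy at B3LYP-D3(BJ)/def2-SVP in the gas phase, unless something else is named, and a barrier is counted from the reactant at its lowest located minimum.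

Take the shifts one at a time, beginning with the first of the other levels. Set against B3LYP-D3(BJ)/def2-SVP, B3LYP/6-31G(d)//B3LYP-D3(BJ)/def2-SVP moves the barrier, counted from the reactant at its lowest located minimum, by 0.8 kcal/mol, which counts as about the same, both in electronic energy in the gas phase. What is the dispersion term worth at this saddle point? At B3LYP-D3(BJ)/def2-SVP, in electronic energy, the D3(BJ) dispersion term moves the barrier, counted from the reactant at its lowest located minimum, by 0.3 kcal/mol, which counts as about the same. And the next basis set in the series? Set against B3LYP-D3(BJ)/def2-SVP, B3LYP-D3(BJ)/def2-TZVP//B3LYP-D3(BJ)/def2-SVP moves the barrier, counted from the reactant at its lowest located minimum, by 1.0 kcal/mol, which counts as about the same, both in electronic energy in the gas phase. Two levels with other names remain, and each has to be asked separately. Set against B3LYP-D3(BJ)/def2-SVP, ωB97M-V/def2-TZVP//B3LYP-D3(BJ)/def2-SVP raises the barrier, counted from the reactant at its lowest located minimum, by 3.7 kcal/mol, both in electronic energy in the gas phase. For the remaining level, set against B3LYP-D3(BJ)/def2-SVP, ωB97X-D/def2-TZVP//B3LYP-D3(BJ)/def2-SVP raises the barrier, counted from the reactant at its lowest located minimum, by 3.8 kcal/mol, both in electronic energy in the gas phase.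

A shift is only a difference, and the sceptic still wants each barrier itself. On the geometries optimised at B3LYP-D3(BJ)/def2-SVP, the saddle point's and those of the minima on both sides, the barrier in electronic energy above the reactant at its lowest located minimum in the gas phase comes to 20.5 kcal/mol at B3LYP-D3(BJ)/def2-SVP, 21.3 kcal/mol at B3LYP/6-31G(d), 20.8 kcal/mol at B3LYP/def2-SVP, 19.6 kcal/mol at B3LYP-D3(BJ)/def2-TZVP, 24.2 kcal/mol at ωB97M-V/def2-TZVP and 24.3 kcal/mol at ωB97X-D/def2-TZVP.

The balance between the two sides is a separate question, and it gets its own count. The calculation brings a reaction energy in electronic energy between the separate, relaxed molecules of the two sides at B3LYP-D3(BJ)/def2-SVP in the gas phase that comes to -2.4 kcal/mol. Next come a reaction energy in electronic energy between the separate, relaxed molecules of the two sides at B3LYP/6-31G(d)//B3LYP-D3(BJ)/def2-SVP in the gas phase that comes to -0.5 kcal/mol and a reaction energy in electronic energy between the separate, relaxed molecules of the two sides at B3LYP/def2-SVP//B3LYP-D3(BJ)/def2-SVP in the gas phase that comes to -2.6 kcal/mol. After them stands a reaction energy in electronic energy between the separate, relaxed molecules of the two sides at B3LYP-D3(BJ)/def2-TZVP//B3LYP-D3(BJ)/def2-SVP in the gas phase that comes to -3.5 kcal/mol. The last two are a reaction energy in electronic energy between the separate, relaxed molecules of the two sides at ωB97M-V/def2-TZVP//B3LYP-D3(BJ)/def2-SVP in the gas phase that comes to 1.1 kcal/mol and a reaction energy in electronic energy between the separate, relaxed molecules of the two sides at ωB97X-D/def2-TZVP//B3LYP-D3(BJ)/def2-SVP in the gas phase that comes to 1.5 kcal/mol.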